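Which bonds break in the step `Fc1cc(F)cc(-[n:2]2[n:6][n:8][c:7](-c3ccccc3)[n:1]2)c1>>Fc1cc(F)cc([N-:2][N+:1]#[C:7]c2ccccc2)c1.[N:6]#[N:8]`, which atoms do they join, and what barrier does the calculation give for it? As drawn, from left to right, this step is a loss of dinitrogen from a 2-substituted tetrazole to a nitrile imine. C7-N8 and N2-N6 are the two bonds that have to break, and no bond forms between atoms that stand apart in the reactant. The reactant `Fc1cc(F)cc(-[n:2]2[n:6][n:8][c:7](-c3ccccc3)[n:1]2)c1` is a five-membered ring of four nitrogen atoms and one carbon atom, joined in the sequence N2, N6, N8, C7, N1 and closed from N1 back to N2. N2 bears a phenyl ring with fluorine atoms at both positions meta to N2, and C7 bears an unsubstituted phenyl ring. N6 and N8 are neighbouring ring nitrogens with no substituent. The reactant is drawn uncharged. With C7-N8 and N2-N6 broken, N6 and N8 leave as dinitrogen `[N:6]#[N:8]`, where N6-N8 is drawn as a triple bond. The other product `Fc1cc(F)cc([N-:2][N+:1]#[C:7]c2ccccc2)c1` is an open chain joined in the sequence N2, N1, C7. C7-N1 is drawn there as a triple bond, with a formal positive charge on N1 and a formal negative charge on N2. N2 has three bonded neighbours in the reactant and two in this product, N1 and the fluorinated ring. C7 likewise has three bonded neighbours in the reactant and two in this product, N1 and its phenyl ring. The geometries are those optimised in the gas phase, and a solvent model enters by single-point energies on them; the level is B3LYP-D3(BJ)/def2-SVP throughout, and the kind of energy is electronic; as its zero a barrier has the reactant at its lowest located minimum. This step's barrier stands at 37.1 kcal/mol in the gas phase and at 38.3 kcal/mol in a conductor-like polarizable continuum model of acetonitrile, and the shift is +1.2 kcal/mol. Taking the 274 counted steps of the class together, the shifts centre on a median of +3.0 kcal/mol, with eight of ten inside +1.0 kcal/mol to +3.6 kcal/mol; this step belongs to those counted and lies within that span. When a further step of the class is taken up, the class's rule gives that step's barrier in the conductor-like model of acetonitrile as the one in the gas phase plus 3.0 kcal/mol, plus or minus 2.0 kcal/mol (so far does the span reach from its median); the margin is as wide as the shift scatters in the class and says nothing of a model's accuracy; with 2.0 kcal/mol of margin on 3.0 kcal/mol, eight cases of ten share the sign of the shift, while its size runs from +1.0 kcal/mol to +3.6 kcal/mol. On the present step 37.1 kcal/mol plus 3.0 kcal/mol comes out at 40.1 kcal/mol; computed in the conductor-like model of acetonitrile, the barrier is 38.3 kcal/mol, and that leaves 1.8 kcal/mol, inside the margin; without the 3.0 kcal/mol of the rule the gap is 1.2 kcal/mol, the smaller of the two: here the 3.0 kcal/mol takes the estimate further off.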